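How far along its path does the saddle point of this step lie, and where does that place the step among those of its class? At the reactant end of the path, before any bond has started to change, two separate molecules stand on the left of the reaction as drawn: `O=c1o[cH:3][cH:6][cH:4][cH:7]1.COC(=O)[C:9](CO)=[CH2:8]>>COC(=O)[C@:9]1(CO)[C@H:7]2C(=O)O[C@H:3]([CH:6]=[CH:4]2)[CH2:8]1`. As drawn, from left to right, this step is a Diels-Alder reaction of a 2-pyrone with an alkene.

The pyrone is a six-membered ring of five carbons and one oxygen. Going round it from the ring oxygen, one meets C3, C6, C4 and C7, and then the carbonyl carbon, which closes the ring. Each of the four labelled carbons carries one hydrogen. Written with localised bonds, the ring has double bonds at C6-C3 and C7-C4, and C4-C6 is a single bond between them. The two ends of this four-carbon stretch have different neighbours: C3 is bonded to the ring oxygen, and C7 to the ring carbonyl carbon.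

The alkene has its double bond between C9 and C8. C8 is a methylene end with two hydrogens and no other group. C9 bears two groups: a methyl ester group, joined through its carbonyl carbon, and a hydroxymethyl group.

Two bonds form in this step: C7-C9 and C3-C8. As drawn, no bond breaks. C9-C8 drops to a single bond. C6-C3 and C7-C4 each drop to a single bond, and C4-C6 rises to a double bond. The carbon with the two groups thus joins the carbon beside the ring carbonyl, and the methylene end joins the carbon beside the ring oxygen.

In the product, C9 is bonded to C7, to C8, to the ester carbon and to the hydroxymethyl carbon. C7 and C3 keep one hydrogen each and become bridgeheads, linked by three bridges of two atoms: C4 and C6, the carbonyl carbon and the ring oxygen, and C9 and C8. The product as drawn has stereocentres at C9, C7 and C3. In the calculated transition state the ester carbonyl group on C9 is s-trans, with its oxygen on the side of its bond to C9 away from the double bond C9-C8.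

Counted from the complex of the two partners, the energies are electronic, at B3LYP-D3(BJ)/def2-SVP in the gas phase; how far a bond has come is measured by the share made of its change in Wiberg bond order from end to end of the path. 21.0 kcal/mol up to the saddle point, -17.3 kcal/mol from end to end of the path. The saddle point in numbers: C7-C9 2.42 Å (bond order 0.27) and C3-C8 2.03 Å (bond order 0.48). There the two forming bonds have come 39% of their way on the mean; in its class, 181 steps computed alike, the median is 40% and eight of ten lie between 37% and 43%: this step lies inside that span. Halved at the median of their reaction energies, -14.4 kcal/mol, these steps show a median of 40% at the saddle points of the more downhill half and of 41% in the other half: within a point of each other: in this class the two halves do not part; this step is of the more downhill half. Taken class by class, 167 classes computed alike: the classes' saddle points lie at a median of 26% in the third with the most downhill median reaction energies (-107.9 kcal/mol to -35.0 kcal/mol), 39% in the middle third, 51% in the third at the uphill end (-7.8 kcal/mol to +38.4 kcal/mol); this step's class, at -14.4 kcal/mol, belongs to the middle third; for related steps textbooks know this direction, the more downhill the earlier the saddle point, as the Hammond postulate. Eight of ten or more of the steps of this step's class keep within 3 points of its median; allow for as much on a next step of the class. At the more reliable ωB97M-V/def2-TZVP the median reaction energy for this step's class would be about -21 kcal/mol in place of -14.4 kcal/mol.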